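`CC(C)(C)[C:1]1=[CH:9][C@@H:7](C)[C:2](=[O:3])[CH2:8]1`

Groups on the ring, read off the drawing. C1 carries a tert-butyl group and is doubly bonded to C9, which bears one hydrogen. C7 is the next ring atom along. It carries a methyl group and a hydrogen, and it is the one stereocentre in the molecule. C2 is the carbonyl carbon, with O3 as its oxygen. C8 is a plain methylene that closes the ring back to C1. The ring has five atoms: C1, C9, C7, C2 and C8. The ketone and the alkene are separated on each side by one saturated carbon, C7 on one side and C8 on the other.

The reaction as drawn: `CC(C)(C)[C:1]1=[CH:9][C@@H:7](C)[C:2](=[O:3])[CH2:8]1>>CC(C)(C)[C:1](/[CH:9]=[CH:7]/C)=[CH2:8].[C-:2]#[O+:3]`.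

Reading it forward, C2 and O3 leave the ring as one unit. That takes two breaks, at C7-C2 and at C8-C2, and no bond forms between atoms that were apart. What stays behind is the open chain C8, C1, C9, C7, with the methyl group still on C7 and the tert-butyl group still on C1. The end atoms C7 and C8 have each lost a bond, and the chain started with one double bond, in the middle. The drawn product settles this by moving the double bonds outward, which gives the diene `[CH2:8]=[C:1](/[CH:9]=[CH:7]/C)C(C)(C)C`. C8 is now a terminal methylene, and the tert-butyl group stands on the inner carbon C1. The stereocentre at C7 is gone, and the product is drawn with the methyl group and C1 trans across C7-C9. The other product is carbon monoxide, `[C-]#[O+]`. All of these changes belong to one reaction step with one saddle point.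

How high is that saddle point?

Each number in a solvent rests on single points at the gas-phase geometries, in electronic energy at B3LYP-D3(BJ)/def2-SVP, and is set against the gas phase; the barrier is counted from the minimum at the reactant end of the path; up to 0.5 kcal/mol counts as about the same.

For the loss of carbon monoxide, the calculation gives a barrier of 53.5 kcal/mol in the gas phase.

Acetonitrile raises the barrier by 2.0 kcal/mol in the conductor-like model and raises it by 3.3 kcal/mol in SMD.

Toluene raises the barrier by 1.1 kcal/mol in the conductor-like model and raises it by 2.6 kcal/mol in SMD.

Of the two solvents in the conductor-like model, acetonitrile gives the higher barrier, by 0.9 kcal/mol.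

The charges are IAO charges.

The labelled atoms are C1, C2, C7, C8, C9 and O3 of the ketone as drawn: C7-C2 and C8-C2 break, C7-C9 rises to a double bond, C1-C8 rises to a double bond, C9-C1 drops to a single bond, and C2-O3 rises to a triple bond.

Signs aside, the labelled atoms bear 0.41 e less charge at the transition state than at the reactant end of the path.

Of every 100 steps computed alike whose labelled atoms bear over 0.10 e less charge, signs aside, at the transition state, acetonitrile in the conductor-like model lowers the barrier in 31, leaves it about the same in 36 and raises it in 33: this step is one of the 33 with the higher barrier; in SMD acetonitrile raises this step's barrier.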